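Question: how does the computed barrier of the step `C[CH:2]([C:3](N)=O)/[C:4](N)=[N:7]/O>>C/[CH:2]=[C:4](/N)[N:7](O)[C:3](N)=O` differ among the levels applied to one set of optimised geometries?

At the saddle point the reacting atoms C2, C3, C4 and N7 form a ring of four atoms, and every bond that changes lies in it. In the reactant `C[CH:2]([C:3](N)=O)/[C:4](N)=[N:7]/O`, C2 carries a methyl group, the carboxamide carbon C3 and the amidoxime carbon C4; C4 bears an amino group and is doubly bonded to N7, which holds the hydroxyl group. In the product `C/[CH:2]=[C:4](/N)[N:7](O)[C:3](N)=O`, the carboxamide carbon sits on nitrogen. The new bond N7-C3 forms, and C3-C2 breaks. C4-C2 rises to a double bond, while N7-C4 drops to a single bond. The carboxamide group thus migrates from carbon to nitrogen.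

The saddle point and the minima on both sides of it were optimised at B3LYP-D3(BJ)/def2-SVP in the gas phase; each other level enters as a single point on those geometries. Two things are open. How high is the barrier at each level? By how much does each other level differ from the geometry's own?

A convention comes before any number: energies are given in electronic energy at B3LYP-D3(BJ)/def2-SVP in the gas phase, unless something else is named, and a barrier is counted from the minimum at the reactant end of the path.

For the barriers, on the geometries optimised at B3LYP-D3(BJ)/def2-SVP, the saddle point's and those of the minima on both sides, the barrier in electronic energy above the minimum at the reactant end of the path in the gas phase comes to 64.0 kcal/mol at B3LYP-D3(BJ)/def2-SVP, 64.3 kcal/mol at B3LYP/def2-SVP, 67.2 kcal/mol at M06-2X/def2-TZVP and 67.0 kcal/mol at ωB97M-V/def2-TZVP.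

The reaction energies form a separate matter. The geometry's own level yields a reaction energy in electronic energy between the minima at the two ends of the path at B3LYP-D3(BJ)/def2-SVP in the gas phase that comes to 15.8 kcal/mol. The second level in the series gives a reaction energy in electronic energy between the minima at the two ends of the path at B3LYP/def2-SVP//B3LYP-D3(BJ)/def2-SVP in the gas phase that comes to 15.6 kcal/mol. The third level in the series has a reaction energy in electronic energy between the minima at the two ends of the path at M06-2X/def2-TZVP//B3LYP-D3(BJ)/def2-SVP in the gas phase that comes to 16.1 kcal/mol. The fourth comes with a reaction energy in electronic energy between the minima at the two ends of the path at ωB97M-V/def2-TZVP//B3LYP-D3(BJ)/def2-SVP in the gas phase that comes to 17.9 kcal/mol.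

Now the shifts of the barrier against the geometry's own level, in the same order. To begin, going from B3LYP-D3(BJ)/def2-SVP to B3LYP/def2-SVP//B3LYP-D3(BJ)/def2-SVP, in electronic energy in the gas phase, moves the barrier, counted from the minimum at the reactant end of the path, by 0.3 kcal/mol, which counts as about the same. Next, going from B3LYP-D3(BJ)/def2-SVP to M06-2X/def2-TZVP//B3LYP-D3(BJ)/def2-SVP, in electronic energy in the gas phase, raises the barrier, counted from the minimum at the reactant end of the path, by 3.2 kcal/mol. Finally, going from B3LYP-D3(BJ)/def2-SVP to ωB97M-V/def2-TZVP//B3LYP-D3(BJ)/def2-SVP, in electronic energy in the gas phase, raises the barrier, counted from the minimum at the reactant end of the path, by 3.0 kcal/mol.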